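Which bonds have to be made and broken, label by label, in `C[N-:4][N+:7]#[C:6]C(F)(F)F.C[C:8]#[C:1]Br>>C[n:4]1[n:7][c:6](C(F)(F)F)[c:1](Br)[c:8]1C`? As drawn, from left to right, this step is a 1,3-dipolar cycloaddition of a nitrile imine to an alkyne.

Two bonds form, C6-C1 and N4-C8, and none breaks. What are the two molecules? The nitrile imine is `C[N-:4][N+:7]#[C:6]C(F)(F)F`. Its chain of three reacting atoms runs from N4 through N7 to C6. N4 bears a methyl group and C6 bears a trifluoromethyl group. As drawn, N4 carries the formal negative charge and N7 the formal positive charge, N4-N7 is a single bond, and C6-N7 is a triple bond.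

The alkyne is `C[C:8]#[C:1]Br`. Its triple bond is C1-C8, with a bromine atom on C1 and a methyl group on C8. Which alkyne carbon meets which end of the chain? C1 bonds to C6, and C8 bonds to N4. At the saddle point the reacting atoms C6, C1, C8, N4 and N7 form a ring of five atoms.

What about the three other bonds on the list of changes? N4-N7, C6-N7 and C1-C8 each still link the same two atoms, and all three lie in the ring of the product.

The product is `C[c:8]1[c:1](Br)[c:6](C(F)(F)F)[n:7][n:4]1C`. What is new in it is a five-membered ring with two neighbouring nitrogen atoms, closed by C6-C1 and N4-C8. The formal charges on N4 and N7 are gone.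

Gas phase, electronic energies, barriers from the separated molecules; the geometries come from B3LYP-D3(BJ)/def2-SVP. The barrier of this step: 12.8 kcal/mol at M06-2X/def2-TZVP; 10.8 kcal/mol at ωB97M-V/def2-TZVP; the move, -2.0 kcal/mol. Of its class 103 steps are computed alike: for them that move has a median of -1.5 kcal/mol, and eight of ten lie between -2.1 kcal/mol and -1.1 kcal/mol: this step lies inside that span. Add the class's median to a barrier at M06-2X/def2-TZVP: in eight of ten or more of these steps the sum lay within 0.6 kcal/mol of the barrier at ωB97M-V/def2-TZVP; on a next step of the class allow for as much. This step's own sum, 11.3 kcal/mol, misses its barrier at ωB97M-V/def2-TZVP by 0.5 kcal/mol: within the allowance; without the median added the miss is 2.0 kcal/mol; this step is one of the 103 steps counted.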